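Notes on the pair, structures first. The nitrile oxide in both reactions is `C[C:1]#[N+:4][O-:6]`, with a methyl group on C1 and the oxygen O6 on N4. The methoxy partner is `CO/[CH:3]=[CH:8]/C=O` and the trifluoromethyl partner is `O=C/[CH:8]=[CH:3]/C(F)(F)F`. In each partner the alkene runs from C8 to C3. C8 carries the aldehyde group and C3 carries the group that was changed. That group sits directly on a reacting atom, the carbon that takes the new bond to O6. C1-C8 forms at one end, O6-C3 forms at the other, and the reacting atoms make a ring of five atoms. Everything else in the two reactions is the same.

From these structures the forecaster reasoned that the trifluoromethyl group would pull density out of the whole alkene. That should make C3 a willing acceptor of O6. The forecaster thought that the methoxy lone pair would push density into the alkene. The forecaster supposed that O6 would then meet a carbon already enriched by its neighbouring oxygen (probably a mistake, since that lone pair enriches the far carbon C8 rather than C3), and it reasoned that this would make the new bond at C3 less welcome. The forecaster expected the trifluoromethyl member to pass its transition state more easily, and it expected the methoxy member to sit some way above it.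

Unless something else is named, an energy here is an electronic energy at ωB97M-V/def2-TZVP on geometries from B3LYP-D3(BJ)/def2-SVP in the gas phase, and a barrier is counted from the separated molecules. On the order of the two members, the blind forecast that the trifluoromethyl member would have the lower barrier holds: the barrier in electronic energy above the separated molecules at ωB97M-V/def2-TZVP//B3LYP-D3(BJ)/def2-SVP in the gas phase for the trifluoromethyl member, 7.7 kcal/mol, is lower than that for the methoxy member, 10.7 kcal/mol. The blind forecast of 3.0 kcal/mol for the gap by which the trifluoromethyl member would lie below the other, both barriers taken in electronic energy above the separated molecules at ωB97M-V/def2-TZVP//B3LYP-D3(BJ)/def2-SVP in the gas phase, came out exactly right, which counts as a hit.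

Read from one member to the other, the barrier in electronic energy above the separated molecules at ωB97M-V/def2-TZVP//B3LYP-D3(BJ)/def2-SVP in the gas phase of the methoxy member lies 3.0 kcal/mol above that of the trifluoromethyl member. For comparison, the barrier in electronic energy above the separated molecules at B3LYP-D3(BJ)/def2-SVP in the gas phase for the trifluoromethyl member, 3.6 kcal/mol, is lower than that for the methoxy member, 6.9 kcal/mol.

Now the transition states, one bond at a time. The changed group stands on C3. The bond to ask about now is O6-C3. O6-C3 at the transition state of the methoxy member, 2.26 Å, is longer than that bond at the transition state of the trifluoromethyl member, 2.14 Å. By bond order is meant the Wiberg bond order in the IAO basis, at B3LYP-D3(BJ)/def2-SVP. O6-C3 has covered 25% of the way to its product bond order at the transition state of the methoxy member, and O6-C3 has covered 30% of the way to its product bond order at the transition state of the trifluoromethyl member.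

C1-C8 is the bond at the aldehyde end, on the neighbour of C3. The two members are about the same in the C1-C8 distance and the share of its change in bond order that C1-C8 has made, all at the transition state. How evenly do the two new bonds go in the trifluoromethyl member? At the transition state of the trifluoromethyl member, O6-C3 and C1-C8 are about equally far along. Over the pair, the transition state is early in both members.

Then the product side: the reaction energy in electronic energy between the separate, relaxed molecules of the two sides at ωB97M-V/def2-TZVP//B3LYP-D3(BJ)/def2-SVP in the gas phase for the methoxy member, -44.2 kcal/mol, is higher than that for the trifluoromethyl member, -46.9 kcal/mol.

Does the barrier go along with the O6-C3 distance at the transition state?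

In this pair the lower barrier in electronic energy above the separated molecules at ωB97M-V/def2-TZVP//B3LYP-D3(BJ)/def2-SVP in the gas phase goes with the shorter O6-C3 distance at the transition state.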